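Note to self, groups on the reacting atoms, straight off the drawing of `CS[C:1](=[S:7])[O:6][CH2:8][C@@H:5](C)F>>CS[C:1]([SH:7])=[O:6].C[C:5](F)=[CH2:8]`: C1 carries the thione sulfur S7, the ester oxygen O6 and a methylsulfanyl group, and C5, bonded to the methylene carbon C8, carries fluorine, a methyl group and H5. As drawn, from left to right, this step is a Chugaev elimination. The left side is one molecule, `CS[C:1](=[S:7])[O:6][CH2:8][C@@H:5](C)F`, a dithiocarbonate ester whose alkyl part is a fluoropropyl chain with fluorine on its middle carbon. The right side is two molecules: `CS[C:1](=[O:6])[SH:7]`, the dithiocarbonate part, now with a thiol sulfur S7 and a carbonyl oxygen O6, and `[CH2:8]=[C:5](C)F`, a fluoroalkene with fluorine and methyl both on C5. H5 passes from C5 to S7: H5-S7 forms and H5-C5 breaks. C8-O6 breaks as well, which takes the chain off the oxygen. O6-C1 rises to a double bond, C1-S7 drops to a single bond, and C5-C8 rises to a double bond. C5 is a drawn stereocentre in the reactant and an alkene carbon in the product. Each reaction energy is taken between the separate, relaxed molecules of the two sides; the energies are electronic, in the gas phase; only the level of the energy changes: the geometries are those of B3LYP-D3(BJ)/def2-SVP. For this step the calculation gives a reaction energy of 10.7 kcal/mol at B3LYP-D3(BJ)/def2-SVP and of 6.1 kcal/mol at B3LYP-D3(BJ)/def2-TZVP: the reaction energy shifts by -4.6 kcal/mol. In this class, with 148 steps counted, the shift has its median at -5.9 kcal/mol; -7.3 kcal/mol to -5.0 kcal/mol holds eight of ten; among those counted, this step lies over that span. Given a further step of the class, the estimate of the reaction energy at B3LYP-D3(BJ)/def2-TZVP is the value at B3LYP-D3(BJ)/def2-SVP less 5.9 kcal/mol, with a margin of 1.4 kcal/mol, that span's farthest reach from its median; such a margin covers the move from one level to the other and says nothing of the error left at the second. On this step: 10.7 kcal/mol less 5.9 kcal/mol gives 4.8 kcal/mol, against 6.1 kcal/mol at B3LYP-D3(BJ)/def2-TZVP; 1.3 kcal/mol apart, inside the margin; since the margin is the span's longer side, a step beyond the end nearer the median can still lie inside it.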